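Student: When this enamine adds across the amide carbonyl to close an oxetane, where on the path does the transition state lie, and how high is it?

Tutor: Let us begin with what the drawings show. The alkene partner is `C/[CH:7]=[CH:4]/N`. Its carbon C4 bears an amino group, and its carbon C7 bears a methyl group. The carbonyl partner is `C[C:5](N)=[O:2]`, in which C5 carries a methyl group, an amino group and the oxygen O2. The product is `C[C:5]1(N)[O:2][CH:7](C)[CH:4]1N`, a ring of four atoms as drawn, made of one oxygen and three carbons. To get there, C5-C4 forms and O2-C7 forms. C4-C7 drops to a single bond, and C5-O2 drops to a single bond. At the transition state the reacting atoms form a ring of four atoms.

Before any number, here is what a forecaster who saw only the structures made of this. The forecaster reasoned that a thermal closure of an alkene onto a carbonyl through one four-centre transition state should be electronically unfavourable. It reasoned that the amino group on C4 would push electron density onto C7, so that the pairing of C7 with oxygen and of C4 with the carbonyl carbon would be polarised the unhelpful way. The forecaster thought the amide nitrogen would further weaken the pull of C5 as an electrophile, and it expected both effects to make the climb costly. On the sequence, the forecaster argued that the carbon-carbon bond should change before the carbon-oxygen bond, since negative charge left on O2 would be tolerated while O2 would then swing in to close the ring. The forecaster judged that a costly climb to a four-membered product should put the transition state late. It expected no charge-separated intermediate to last in the gas phase, so the path should run in one stage.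

Now to the calculation. Two conventions come before anything else: energies are given in electronic energy at B3LYP-D3(BJ)/def2-SVP in the gas phase, unless something else is named, and a barrier is counted from the complex of the two partners. Also, by bond order is meant the Wiberg bond order in the IAO basis, by charge the IAO charge.

The top of the profile is a barrier in electronic energy above the complex of the two partners at B3LYP-D3(BJ)/def2-SVP in the gas phase that comes to 67.6 kcal/mol. Beside it stands a barrier in electronic energy above the complex of the two partners at ωB97M-V/def2-TZVP//B3LYP-D3(BJ)/def2-SVP in the gas phase that comes to 66.8 kcal/mol. As to the height, the blind forecast of 45.0 kcal/mol for the barrier in electronic energy above the complex of the two partners at B3LYP-D3(BJ)/def2-SVP in the gas phase lies 22.6 kcal/mol under the calculated value.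

Where does that top lie along the path? The transition state comes at 34% of the stretch of the path in which the bonds change. The blind forecast that the transition state would be late does not hold: judged by how far the bond changes have come, the transition state is early.

Next, walk on past the saddle point and look at the two new contacts across the ring. In the calculation, at 47% of the stretch of the path in which the bonds change the electronic energy at B3LYP-D3(BJ)/def2-SVP in the gas phase is 64.5 kcal/mol above the complex of the two partners, with C5-C4 at 2.02 Å (bond order 0.55), O2-C7 at 1.85 Å (0.56). Regarding the sequence of the two bonds, the blind forecast that C5-C4 would change before O2-C7 along the path stays open: the calculation does not settle it.

What remains is the course of the path as a whole. On that count, the forecast that the path would run in one stage holds: along the path the bonds change in one stage.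

Finally, look at the product end of the stretch, where the oxetane ring stands closed in the drawing, and read the two ring bonds there: at 100% of the stretch of the path in which the bonds change the electronic energy at B3LYP-D3(BJ)/def2-SVP in the gas phase is 27.1 kcal/mol above the complex of the two partners, with C5-C4 at 1.69 Å (bond order 0.87), O2-C7 at 1.52 Å (0.89).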